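Look at the reactant, `[H]/[N:6]=[C:1](\C)[O:2][CH2:4]O`, and read off what sits around the reacting atoms. C1 carries a methyl group, a double bond to N6 and a single bond to O2. N6 bears one hydrogen. O2 bridges C1 and the methylene carbon C4, and C4 in turn holds a hydroxyl group. Now look at the product, `C[C:1](=[O:2])[NH:6][CH2:4]O`. The methyl group is where it was, the hydroxyl group is where it was, but C4 now hangs on N6, and O2 is the oxygen of a carbonyl group on C1.

Which bonds have to change, then? Four of them. C4-O2 breaks. C4-N6 forms. C1-N6 drops to a single bond. C1-O2 rises to a double bond. The hydroxymethyl group as a whole changes its partner, from oxygen to nitrogen, while both of these atoms stay bonded to C1.

What ring do the reacting atoms draw? Count them: C4, O2, C1, N6. The reacting atoms form a ring of four atoms at the transition state, with C4 held between O2 and N6.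

That leaves you with open questions. How long are the two bonds to C4 at the saddle point? Which of them has changed by the greater share? And what does the migrating carbon look like there?

Take the distances to begin with. The calculation gives 2.18 Å for C4-O2 and 2.37 Å for C4-N6 at the transition state.

For the shares you need a measure, and here by bond order is meant the Wiberg bond order in the IAO basis, by charge the IAO charge, at B3LYP-D3(BJ)/def2-SVP on the data set's geometries. By that measure the calculation finds a C4-O2 bond order of 0.31 at the transition state and a C4-N6 bond order of 0.26. On how far each has come: C4-O2 has made 66% of its change in bond order, and C4-N6 has made 25% of its change in bond order. Hold the two side by side: C4-O2 is further along than C4-N6 at the transition state. What of the three-atom backbone that stays intact? There the calculation gives a C1-N6 bond order of 1.60 at the transition state and a C1-O2 bond order of 1.35.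

Where does the charge sit in this picture? The calculation puts a charge of 0.13 e on C4, with a charge of -0.55 e on O2 and a charge of -0.56 e on N6.

Does the saddle point look like one side or the other? The calculation says that on average the two forming and breaking bonds stand at 46% of their change in bond order, and this is a central transition state.

Only now do you ask about energy, and one convention comes in front of the numbers: energies are given in electronic energy at B3LYP-D3/TZVP in the gas phase, unless something else is named, and a barrier is counted from the reactant as the data set optimised it on its own. The RGD1 data set gives the energies, at B3LYP-D3/TZVP; ours, on the set's geometries, are the bond orders and charges, at B3LYP-D3(BJ)/def2-SVP; the set assigned the saddle point to this reaction with a trained classifier, and it reports no path followed from it at a DFT level. The data set lists this step in the opposite direction: the side told here as the reactant is the one that it lists as the product, and the barrier told here is counted from the data set's own energies of the saddle point and of that side.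

How high is the climb? The calculation gives a 47.2 kcal/mol barrier in electronic energy at B3LYP-D3/TZVP in the gas phase (above the reactant as the data set optimised it on its own). How do the two sides compare? The calculation gives a reaction energy in electronic energy at B3LYP-D3/TZVP in the gas phase (between the molecules of the two sides, each as the data set optimised it on its own) that comes to -14.4 kcal/mol. And the way back, from the product to the same saddle point? For that the calculation gives a reverse barrier in electronic energy at B3LYP-D3/TZVP in the gas phase (above the product as the data set optimised it on its own) that comes to 61.5 kcal/mol.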